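The question: in `C/[N:8]=[C:1](\C)[O:9][c:2]1cccc(C(=O)C(F)(F)F)c1>>C[N:8]([C:1](C)=[O:9])[c:2]1cccc(C(=O)C(F)(F)F)c1`, which bonds between the labelled atoms have to be made and broken, what sits at the reacting atoms, and what barrier does the step have? As drawn, from left to right, this step is a Chapman rearrangement.

C2-N8 has to be made and C2-O9 has to be broken. Alongside these two, O9-C1 rises to a double bond and C1-N8 drops to a single bond. No other bond in the molecule changes.

The reactant is an aryl imidate. C1 bears a methyl group, a double bond to N8 and a single bond to O9. N8 carries a methyl group besides its bond to C1, and it has no bond to the ring. O9 links C1 to C2, and C2 is a carbon of a six-membered benzene ring. Both ring neighbours of C2 carry hydrogen. The ring has one further substituent, a trifluoroacetyl group, which stands meta to C2, with one ring carbon between C2 and the carbon that carries it. This group, with its ketone carbonyl and its trifluoromethyl group, lies outside the reacting atoms.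

C1 stays bonded to both O9 and N8 on each side of the arrow, so the unit of O9, C1 and N8 stays whole while its point of attachment to the ring changes.

The product is a tertiary amide. N8 now bears its methyl group, C1 and the ring carbon C2, and O9 is the carbonyl oxygen on C1, which retains its methyl group.

Barriers from the reactant at its lowest located minimum, in electronic energy, in the gas phase, on geometries optimised at B3LYP-D3(BJ)/def2-SVP. 38.9 kcal/mol at B3LYP-D3(BJ)/def2-SVP, 38.1 kcal/mol at ωB97M-V/def2-TZVP: this step's barrier moves by -0.8 kcal/mol between the two. For that change the class's median is +0.3 kcal/mol over 117 steps computed alike; eight of ten lie between -0.8 kcal/mol and +1.3 kcal/mol; this step lies at the lower edge of that span. The class's median move, +0.3 kcal/mol, is small: what counts on a next step of this class computed alike is the allowance: the barrier at B3LYP-D3(BJ)/def2-SVP with the median added came within 1.1 kcal/mol of the barrier at ωB97M-V/def2-TZVP in eight of ten or more of these steps. On this step itself 38.9 kcal/mol with the median added gives 39.2 kcal/mol, 1.1 kcal/mol from the 38.1 kcal/mol at ωB97M-V/def2-TZVP: within that allowance; taken as it is, the barrier at B3LYP-D3(BJ)/def2-SVP misses that at ωB97M-V/def2-TZVP by 0.8 kcal/mol; this step is one of the 117 steps counted.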